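Two bonds have to be made in `N#CC[N:6]=[N+:4]=[N-:7].c1cc([C:5]#[CH:8])ccn1>>N#CC[n:6]1[n:4][n:7][cH:8][c:5]1-c1ccncc1`: N6-C5 and N7-C8. As drawn, nothing has to break outright. N6 is the azide nitrogen that carries the cyanomethyl group, N7 is the terminal nitrogen, and N4 stands between them. C5 is the alkyne carbon that carries the pyridine ring, and C8 is the terminal carbon with its hydrogen. On the left, C5-C8 is drawn triple and N4-N7 is drawn double; on the right, both stand inside the new ring. That ring has five members, three nitrogens and two carbons.

The step drawn here, read from left to right, is a 1,3-dipolar cycloaddition of an azide to an alkyne.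

We search for the saddle point and the minima on both sides once, at B3LYP-D3(BJ)/def2-SVP, and every other level on our board is a single point on those geometries. Three questions go up beside the drawing. How high does the saddle point stand above the two separated molecules? What is the energy between the relaxed molecules of the two sides? And how far do these two numbers differ from one level to the next?

What follows is electronic energy at B3LYP-D3(BJ)/def2-SVP in the gas phase, with each barrier counted from the separated molecules, wherever nothing else is named. Starting where the geometries were found, the calculation gives a barrier that comes to 11.5 kcal/mol above the separated molecules, in electronic energy at B3LYP-D3(BJ)/def2-SVP in the gas phase. For the two sides of the reaction we write down a -73.4 kcal/mol reaction energy between the separate, relaxed molecules of the two sides, in electronic energy at B3LYP-D3(BJ)/def2-SVP in the gas phase.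

We begin by changing the basis set alone. What do we read there? On those geometries we have a barrier that comes to 15.2 kcal/mol above the separated molecules, in electronic energy at B3LYP-D3(BJ)/def2-TZVP//B3LYP-D3(BJ)/def2-SVP in the gas phase. From B3LYP-D3(BJ)/def2-SVP to B3LYP-D3(BJ)/def2-TZVP//B3LYP-D3(BJ)/def2-SVP the barrier, counted from the separated molecules, rises by 3.7 kcal/mol; both barriers are in electronic energy in the gas phase. Beside it we note a -65.2 kcal/mol reaction energy between the separate, relaxed molecules of the two sides, in electronic energy at B3LYP-D3(BJ)/def2-TZVP//B3LYP-D3(BJ)/def2-SVP in the gas phase.

Now we keep that basis set and take three other functionals in turn, each on the same geometries. What does the next name put on the board? We find a barrier that comes to 14.5 kcal/mol above the separated molecules, in electronic energy at PBE0-D3(BJ)/def2-TZVP//B3LYP-D3(BJ)/def2-SVP in the gas phase. From B3LYP-D3(BJ)/def2-SVP to PBE0-D3(BJ)/def2-TZVP//B3LYP-D3(BJ)/def2-SVP the barrier, counted from the separated molecules, rises by 3.0 kcal/mol; both barriers are in electronic energy in the gas phase. The two sides now stand at a -76.1 kcal/mol reaction energy between the separate, relaxed molecules of the two sides, in electronic energy at PBE0-D3(BJ)/def2-TZVP//B3LYP-D3(BJ)/def2-SVP in the gas phase.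

And the name after that? Here we have a barrier that comes to 20.1 kcal/mol above the separated molecules, in electronic energy at M06-2X/def2-TZVP//B3LYP-D3(BJ)/def2-SVP in the gas phase. From B3LYP-D3(BJ)/def2-SVP to M06-2X/def2-TZVP//B3LYP-D3(BJ)/def2-SVP the barrier, counted from the separated molecules, rises by 8.6 kcal/mol; both barriers are in electronic energy in the gas phase. In the column for the two sides we enter a -69.5 kcal/mol reaction energy between the separate, relaxed molecules of the two sides, in electronic energy at M06-2X/def2-TZVP//B3LYP-D3(BJ)/def2-SVP in the gas phase.

One name remains on our list. On the same geometries it brings a barrier that comes to 19.3 kcal/mol above the separated molecules, in electronic energy at ωB97X-D/def2-TZVP//B3LYP-D3(BJ)/def2-SVP in the gas phase, and for the two sides we enter a -72.1 kcal/mol reaction energy between the separate, relaxed molecules of the two sides, in electronic energy at ωB97X-D/def2-TZVP//B3LYP-D3(BJ)/def2-SVP in the gas phase. From B3LYP-D3(BJ)/def2-SVP to ωB97X-D/def2-TZVP//B3LYP-D3(BJ)/def2-SVP the barrier, counted from the separated molecules, rises by 7.8 kcal/mol; both barriers are in electronic energy in the gas phase.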